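How high is the barrier of this step, and how far does that number differ from one level of theory to another?

Let us begin with the drawing: `Br[C:8]([CH:7]=[CH2:2])=[CH2:3].O=C1C=CC(=O)[CH:1]=[C:4]1Br>>O=C1C=CC(=O)[C@H:1]2[CH2:3][C:8](Br)=[CH:7][CH2:2][C@@:4]12Br`. On the left, the open-chain molecule `[CH2:2]=[CH:7][C:8](=[CH2:3])Br` carries a bromine on C8, and C8 stands next to the methylene end C3. The other methylene end, C2, is bonded to C7, which bears a hydrogen. In the ring molecule `O=C1C=CC(=O)[C:4](Br)=[CH:1]1`, C4 carries a bromine and C1 carries a hydrogen, and each of these two carbons is bonded to a carbonyl carbon of the ring. On the right, C2-C4 and C3-C1 are new bonds, so two bonds form. C7-C8 rises to a double bond, C2-C7 drops to a single bond, C8-C3 drops to a single bond and C4-C1 drops to a single bond. The step drawn here, read from left to right, is a Diels-Alder reaction.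

The saddle point and the minima on both sides were optimised at B3LYP-D3(BJ)/def2-SVP. At the saddle point the reacting atoms form a ring of six atoms, and its shape is endo. Every other level is a single point on those structures. Three questions are open. How high is the barrier at each level? Where does the reaction energy come out? What shift separates each level from the level of the geometry?

For the energies, barriers are counted from the separated molecules; unless something else is named they are given in electronic energy, in the gas phase, at B3LYP-D3(BJ)/def2-SVP. Taking the levels in turn, one set of structures, the saddle point and the minima on both sides as optimised at B3LYP-D3(BJ)/def2-SVP, gives a barrier in electronic energy above the separated molecules in the gas phase of 7.2 kcal/mol at B3LYP-D3(BJ)/def2-SVP, 21.1 kcal/mol at B3LYP/6-31G(d), 21.4 kcal/mol at B3LYP/def2-SVP, 11.5 kcal/mol at B3LYP-D3(BJ)/def2-TZVP, 10.3 kcal/mol at M06-2X/6-31G(d) and 14.1 kcal/mol at ωB97M-V/def2-TZVP.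

Now the two ends of the step. How does the product stand against the two starting molecules? The calculation arrives at a reaction energy in electronic energy between the separate, relaxed molecules of the two sides at B3LYP-D3(BJ)/def2-SVP in the gas phase that comes to -45.7 kcal/mol. The first single point gives a reaction energy in electronic energy between the separate, relaxed molecules of the two sides at B3LYP/6-31G(d)//B3LYP-D3(BJ)/def2-SVP in the gas phase that comes to -33.7 kcal/mol, and the next gives a reaction energy in electronic energy between the separate, relaxed molecules of the two sides at B3LYP/def2-SVP//B3LYP-D3(BJ)/def2-SVP in the gas phase that comes to -34.2 kcal/mol. Then comes a reaction energy in electronic energy between the separate, relaxed molecules of the two sides at B3LYP-D3(BJ)/def2-TZVP//B3LYP-D3(BJ)/def2-SVP in the gas phase that comes to -37.6 kcal/mol. The remaining two single points give a reaction energy in electronic energy between the separate, relaxed molecules of the two sides at M06-2X/6-31G(d)//B3LYP-D3(BJ)/def2-SVP in the gas phase that comes to -50.4 kcal/mol and a reaction energy in electronic energy between the separate, relaxed molecules of the two sides at ωB97M-V/def2-TZVP//B3LYP-D3(BJ)/def2-SVP in the gas phase that comes to -47.2 kcal/mol.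

Back to the barrier: take the single points in the same order and set each against the level of the geometry. In electronic energy in the gas phase, the change from B3LYP-D3(BJ)/def2-SVP to B3LYP/6-31G(d)//B3LYP-D3(BJ)/def2-SVP raises the barrier, counted from the separated molecules, by 13.9 kcal/mol. Next, in electronic energy in the gas phase, the change from B3LYP-D3(BJ)/def2-SVP to B3LYP/def2-SVP//B3LYP-D3(BJ)/def2-SVP raises the barrier, counted from the separated molecules, by 14.2 kcal/mol. For the third single point, in electronic energy in the gas phase, the change from B3LYP-D3(BJ)/def2-SVP to B3LYP-D3(BJ)/def2-TZVP//B3LYP-D3(BJ)/def2-SVP raises the barrier, counted from the separated molecules, by 4.3 kcal/mol. Then, in electronic energy in the gas phase, the change from B3LYP-D3(BJ)/def2-SVP to M06-2X/6-31G(d)//B3LYP-D3(BJ)/def2-SVP raises the barrier, counted from the separated molecules, by 3.1 kcal/mol. Lastly, in electronic energy in the gas phase, the change from B3LYP-D3(BJ)/def2-SVP to ωB97M-V/def2-TZVP//B3LYP-D3(BJ)/def2-SVP raises the barrier, counted from the separated molecules, by 6.9 kcal/mol.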